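`COC(=O)[C:5](C#N)=[N+:7]=[N-:6].CC/[CH:1]=[N:2]/C`

Five reacting atoms, C5, N7, N6, N2 and C1, make up the ring in which the bonds change at the saddle point of this step: `COC(=O)[C:5](C#N)=[N+:7]=[N-:6].CC/[CH:1]=[N:2]/C>>CC[C@H:1]1[C@:5](C#N)(C(=O)OC)[N:7]=[N:6][N:2]1C`. The step drawn here, read from left to right, is a 1,3-dipolar cycloaddition of a diazo compound to an imine.

The diazo compound, `COC(=O)[C:5](C#N)=[N+:7]=[N-:6]`, bears a cyano group and an ester group on C5, and N6 is its terminal nitrogen. The imine, `CC/[CH:1]=[N:2]/C`, has an ethyl group on C1 and a methyl group on N2. Reading across the drawing, two bonds form: C5-C1 and N6-N2. C5-N7 drops to a single bond, and C1-N2 drops to a single bond. In the product, `CC[C@@H:1]1[N:2](C)[N:6]=[N:7][C@@:5]1(C#N)C(=O)OC`, C5 carries the cyano group, the ester group, C1 and N7. At the saddle point, the non-reacting carbonyl group on C5 is s-trans.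

The saddle point and the minima on both sides were optimised at B3LYP-D3(BJ)/def2-SVP. Two other levels, B3LYP-D3(BJ)/def2-TZVP and ωB97X-D/def2-SVP, enter as single points on those geometries. This discussion concerns these levels and this one saddle point, and it passes judgement on none of them. What does going to each of the two single-point levels do to the barrier, and in which direction? How high is the barrier at each level? What reaction energy does each level give?

Here the level is B3LYP-D3(BJ)/def2-SVP in the gas phase, energies are told in electronic energy and a barrier is measured from the separated molecules, save where something else is named. The basis set comes first, with the functional kept. Set against B3LYP-D3(BJ)/def2-SVP, B3LYP-D3(BJ)/def2-TZVP//B3LYP-D3(BJ)/def2-SVP raises the barrier, counted from the separated molecules, by 3.4 kcal/mol; both barriers are in electronic energy in the gas phase. Next the basis set is kept and the functional replaced. Set against B3LYP-D3(BJ)/def2-SVP, ωB97X-D/def2-SVP//B3LYP-D3(BJ)/def2-SVP raises the barrier, counted from the separated molecules, by 3.2 kcal/mol; both barriers are in electronic energy in the gas phase. Those are the differences, and the barriers themselves come next. On the geometries optimised at B3LYP-D3(BJ)/def2-SVP, the saddle point's and those of the minima on both sides, the barrier in electronic energy above the separated molecules in the gas phase comes to 22.3 kcal/mol at B3LYP-D3(BJ)/def2-SVP, 25.7 kcal/mol at B3LYP-D3(BJ)/def2-TZVP and 25.5 kcal/mol at ωB97X-D/def2-SVP.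

Now the two ends of the step, the reactants and the product. For the level of the geometries, the calculation finds a -17.6 kcal/mol reaction energy in electronic energy between the separate, relaxed molecules of the two sides at B3LYP-D3(BJ)/def2-SVP in the gas phase. The first single-point level returns a -11.5 kcal/mol reaction energy in electronic energy between the separate, relaxed molecules of the two sides at B3LYP-D3(BJ)/def2-TZVP//B3LYP-D3(BJ)/def2-SVP in the gas phase. The second single-point level returns a -24.3 kcal/mol reaction energy in electronic energy between the separate, relaxed molecules of the two sides at ωB97X-D/def2-SVP//B3LYP-D3(BJ)/def2-SVP in the gas phase. Outside that comparison, for steps of this kind the more reliable ωB97M-V/def2-TZVP puts the reaction energy about 9 kcal/mol lower than B3LYP-D3(BJ)/def2-TZVP does, which would make it about -20 kcal/mol for this step. ωB97M-V/def2-TZVP also gives this step a barrier of 26.3 kcal/mol, though there it is not clearly the better level.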